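The forecaster could see the structures of this step and the bonds that change in it, and it could see no number from the calculation. The step runs as `O=[N+]([O-])/[CH:6]=[CH:9]/[CH:8]=[CH2:7].Fc1cc(F)cc(C[CH:2]=[O:5])c1>>O=[N+]([O-])[C@H:6]1[CH:9]=[CH:8][CH2:7][C@H:2](Cc2cc(F)cc(F)c2)[O:5]1`. The step drawn here, read from left to right, is a hetero-Diels-Alder reaction of a diene with a heterodienophile. Partner A is `[CH2:7]=[CH:8]/[CH:9]=[CH:6]/[N+](=O)[O-]`, which bears C6, C7, C8 and C9, and partner B is `[O:5]=[CH:2]Cc1cc(F)cc(F)c1`, which bears C2 and O5.

Partner A carries the nitro group on C6 and ends in a methylene at C7. Partner B is an aldehyde, with C2 double-bonded to O5 and the difluorobenzyl group on C2. Two bonds form, C7-C2 and C6-O5, and they close a six-membered ring through O5, C2, C7, C8, C9 and C6. C2-O5, C7-C8 and C9-C6 each drop to a single bond, and C8-C9 rises to a double bond.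

The forecaster reasoned that the nitro group would pull density from C6, and so mistook C6 for the most electrophilic site of the diene, whose electrophilic end is in fact the far carbon, C7. It reasoned that the carbonyl oxygen would be the nucleophilic end of partner B. The C6-O5 bond should then be the short one at the saddle point, and C7-C2 should stay long. The forecaster judged that an unactivated aldehyde would be a weak partner for this diene. It expected the gas phase to give the transition state no help. The forecaster thought that dispersion between the aryl ring and the diene would take the number down somewhat, and it expected the omission of entropy to do the same. The forecaster concluded that the transition state would be central overall.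

Now to the calculation. The path has a single stage, and the saddle point carries a single imaginary frequency of 592i cm-1. In that mode, C7-C2 makes up 68% of the stretching of the two forming bonds in the imaginary mode, and C6-O5 makes up 32% of the stretching of the two forming bonds in the imaginary mode.

Start with the carbon-carbon bond: the optimised structure has a C7-C2 distance of 2.02 Å at the transition state. The forecast of 2.62 Å for C7-C2 is 0.60 Å longer than the calculated value. The carbon-oxygen bond stands at a C6-O5 distance of 1.99 Å. The forecast of 2.02 Å for C6-O5 is 0.03 Å longer than the calculated value and counts as a hit. For scale, the finished ring has a C7-C2 distance of 1.52 Å at the product end of the path and a C6-O5 distance of 1.37 Å.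

Next comes the height of the climb. The level is ωB97M-V/def2-TZVP//B3LYP-D3(BJ)/def2-SVP in the gas phase, the energies are given in electronic energy and a barrier is counted from the separated molecules, unless something else is named. The calculation puts the step at a barrier of 26.2 kcal/mol at ωB97M-V/def2-TZVP//B3LYP-D3(BJ)/def2-SVP in the gas phase, in electronic energy, above the separated molecules. The blind forecast of 17.0 kcal/mol for the barrier in electronic energy above the separated molecules at ωB97M-V/def2-TZVP//B3LYP-D3(BJ)/def2-SVP in the gas phase lies 9.2 kcal/mol under the calculated value. Over the step as a whole there is a reaction energy of -33.3 kcal/mol at ωB97M-V/def2-TZVP//B3LYP-D3(BJ)/def2-SVP in the gas phase, in electronic energy, between the separate, relaxed molecules of the two sides.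

The separate molecules also have frontier orbitals to compare. Partner B has the HOMO of partner B at -7.0 eV at B3LYP-D3(BJ)/def2-SVP, and partner A has the LUMO of partner A at -2.9 eV at B3LYP-D3(BJ)/def2-SVP. The gap from the HOMO of partner B to the LUMO of partner A at B3LYP-D3(BJ)/def2-SVP, 4.1 eV, is smaller than the gap from the HOMO of partner A to the LUMO of partner B at B3LYP-D3(BJ)/def2-SVP, 6.5 eV.

That leaves the look of the saddle point, and here charges are IAO charges and bond orders are Wiberg bond orders in the IAO basis, at B3LYP-D3(BJ)/def2-SVP. The bond order of C7-C2 at the transition state, 0.49, is larger than that of C6-O5, 0.37. Along the carbon chain the optimised structure has a C8-C9 bond order of 1.43 at the transition state, a C7-C8 bond order of 1.40 and a C9-C6 bond order of 1.42. The carbonyl stands at a C2-O5 bond order of 1.41. C7-C2 has made 49% of its change in bond order, and C6-O5 has made 36% of its change in bond order. On average the two forming bonds stand at 42% of their change in bond order. The blind forecast that the transition state would be central holds: this is a central transition state.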